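`CC(=O)[C:1]#[N+:7][O-:2].CC/[CH:6]=[CH:3]/[N+](=O)[O-]`

Student: If a paper quotes one barrier for this cycloaddition, how high is that barrier at the other levels of theory?

Tutor: Begin with the ring in which the bonds change. At the saddle point the reacting atoms form a ring of five: C1, N7 and O2 from `CC(=O)[C:1]#[N+:7][O-:2]`, and C3 and C6 from `CC/[CH:6]=[CH:3]/[N+](=O)[O-]`. Read the drawn structures to see what has to happen. C1 carries the acetyl group and is triply bonded to N7, which bears a formal positive charge. O2 sits on N7 with a formal negative charge. In the alkene, C3 carries the nitro group and C6 carries the ethyl group. Two new bonds close the ring: C1-C3 forms, and O2-C6 forms. Within the same step C1-N7 drops to a double bond, and C3-C6 drops to a single bond. What comes out is `CC[C@H:6]1[O:2][N:7]=[C:1](C(C)=O)[C@@H:3]1[N+](=O)[O-]`, a five-membered heterocycle in which the nitro-bearing carbon stands next to the acetyl-bearing carbon, and the ethyl-bearing carbon is bonded to oxygen.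

Now to your question, which is really several. How high is the saddle point above the two molecules? What does the ring closure give back? And what does each further level say when it is applied to the same optimised structures? A convention comes ahead of any number: the level is B3LYP-D3(BJ)/def2-SVP in the gas phase and the energies are given in electronic energy, unless something else is named; a barrier is counted from the separated molecules.

The saddle point and the minima on both sides were optimised at that level, and every other level is a single point on those structures. For the geometry's own level the calculation finds a barrier in electronic energy above the separated molecules at B3LYP-D3(BJ)/def2-SVP in the gas phase that comes to 6.3 kcal/mol. The product side then shows a reaction energy in electronic energy between the separate, relaxed molecules of the two sides at B3LYP-D3(BJ)/def2-SVP in the gas phase that comes to -45.8 kcal/mol.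

Take the other levels one name at a time. The next one yields a barrier in electronic energy above the separated molecules at M06-2X/6-31G(d)//B3LYP-D3(BJ)/def2-SVP in the gas phase that comes to 9.8 kcal/mol. As for the shift, set against B3LYP-D3(BJ)/def2-SVP, M06-2X/6-31G(d)//B3LYP-D3(BJ)/def2-SVP raises the barrier, counted from the separated molecules, by 3.5 kcal/mol, both in electronic energy in the gas phase. Its value for the ring closure is a reaction energy in electronic energy between the separate, relaxed molecules of the two sides at M06-2X/6-31G(d)//B3LYP-D3(BJ)/def2-SVP in the gas phase that comes to -55.6 kcal/mol.

Then come the two levels whose names begin alike. One of them returns a barrier in electronic energy above the separated molecules at ωB97X-D/6-311+G(d,p)//B3LYP-D3(BJ)/def2-SVP in the gas phase that comes to 12.1 kcal/mol. Here set against B3LYP-D3(BJ)/def2-SVP, ωB97X-D/6-311+G(d,p)//B3LYP-D3(BJ)/def2-SVP raises the barrier, counted from the separated molecules, by 5.9 kcal/mol, both in electronic energy in the gas phase. With it goes a reaction energy in electronic energy between the separate, relaxed molecules of the two sides at ωB97X-D/6-311+G(d,p)//B3LYP-D3(BJ)/def2-SVP in the gas phase that comes to -49.1 kcal/mol.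

The remaining level has a barrier in electronic energy above the separated molecules at ωB97M-V/def2-TZVP//B3LYP-D3(BJ)/def2-SVP in the gas phase that comes to 11.6 kcal/mol. For the product side it has a reaction energy in electronic energy between the separate, relaxed molecules of the two sides at ωB97M-V/def2-TZVP//B3LYP-D3(BJ)/def2-SVP in the gas phase that comes to -52.6 kcal/mol. And for its shift, set against B3LYP-D3(BJ)/def2-SVP, ωB97M-V/def2-TZVP//B3LYP-D3(BJ)/def2-SVP raises the barrier, counted from the separated molecules, by 5.3 kcal/mol, both in electronic energy in the gas phase.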